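A: Here is the step: `Fc1ccccc1[C@:2]12[CH:4]=[CH:6][C@H:1]([CH:9]=[CH:10]1)[CH2:11][CH2:7]2>>Fc1ccccc1-[c:2]1[cH:4][cH:6][cH:1][cH:9][cH:10]1.[CH2:11]=[CH2:7]`. The forecaster reasoned at once that the two-carbon bridge would leave as ethylene and that the six ring carbons would become an arene.

B: What class does that make it?

A: As drawn, from left to right, this step is a retro-Diels-Alder loss of an alkene from a bicyclooctadiene to an arene.

B: Walk me through the atoms.

A: C2 carries the fluorophenyl group and is bonded to C4, C10 and C7. C1 is the other bridgehead, bonded to C6, C9 and C11. C7 and C11 make up the bridge, while C4-C6 and C9-C10 are the two double bonds of the bicycle. C2-C7 and C1-C11 are the two bonds that must break.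

B: Where did the forecaster place the transition state?

A: The forecaster reasoned that the gain from forming the arene would make the step strongly exothermic, so the transition state should sit early.

B: And what about the barrier?

A: The forecaster thought that two sigma bonds would have to weaken before that gain was felt. The fluorophenyl group should lower the barrier slightly by conjugating with the p orbital developing at C2.

B: What about the two breaking bonds?

A: The forecaster reasoned that C2 would carry partial radical or cationic character better than C1. C2-C7 should therefore stretch further at the transition state than C1-C11, and both should stay short of separation.

B: Now the computed structures. What does the starting minimum look like?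

A: The optimised structure has a C2-C7 distance of 1.59 Å at the reactant end of the path and a C1-C11 distance of 1.57 Å.

B: And the saddle point, taking C2-C7 on its own?

A: There the calculation has a C2-C7 distance of 2.16 Å at the transition state. The forecast of 2.30 Å for C2-C7 was 0.14 Å too long, which counts as a hit.

B: What about the bond at the other bridgehead?

A: The same structure shows a C1-C11 distance of 2.02 Å. The forecast of 2.15 Å for C1-C11 was 0.13 Å too long, which counts as a hit. Side by side, C2-C7 at the transition state, 2.16 Å, is longer than C1-C11, 2.02 Å.

B: Turn to the bonding at that point.

A: Charges are IAO charges and bond orders are Wiberg bond orders in the IAO basis, at B3LYP-D3(BJ)/def2-SVP. The two breaking bonds come out with a bond order of 0.44 for C2-C7 at the transition state and a bond order of 0.52 for C1-C11. Around C2 the ring has a bond order of 1.17 for C2-C4, a bond order of 1.18 for C2-C10 and a bond order of 1.69 for C4-C6. On the side of C1 it has a bond order of 1.18 for C6-C1, a bond order of 1.18 for C1-C9 and a bond order of 1.69 for C9-C10. The bridge itself shows a bond order of 1.40 for C11-C7.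

B: How far along the path does that place the structure?

A: C2-C7 stands at 52% of its change in bond order, and C1-C11 stands at 45% of its change in bond order. On average the two breaking bonds stand at 49% of their change in bond order. The blind forecast that the transition state would be early does not hold: the saddle point is central.

B: Does the path hold any intermediate?

A: Along the path the bonds change in one stage.

B: Then on to the energies.

A: What follows is electronic energy at ωB97M-V/def2-TZVP on geometries from B3LYP-D3(BJ)/def2-SVP in the gas phase wherever nothing else is named, with each barrier counted from the minimum at the reactant end of the path. For the whole step the calculation has a reaction energy in electronic energy between the minima at the two ends of the path at ωB97M-V/def2-TZVP//B3LYP-D3(BJ)/def2-SVP in the gas phase that comes to -5.3 kcal/mol.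

B: And how high is the climb to the saddle point?

A: The step has a barrier of 32.7 kcal/mol in electronic energy above the minimum at the reactant end of the path at ωB97M-V/def2-TZVP//B3LYP-D3(BJ)/def2-SVP in the gas phase. The blind forecast of 40.0 kcal/mol for the barrier in electronic energy above the minimum at the reactant end of the path at ωB97M-V/def2-TZVP//B3LYP-D3(BJ)/def2-SVP in the gas phase was 7.3 kcal/mol too high.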